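In `COc1ccc([C:9]2=[CH:5][CH2:2][S:1](=O)(=O)[CH2:4]2)cc1` a five-membered ring holds the sulfonyl sulfur S1 between two methylene carbons, C2 and C4. C2 is bonded to C5, which bears one hydrogen, and C4 is bonded to C9, which carries the para-methoxyphenyl group. C5 and C9 are joined by the ring's double bond. S1 bears two oxygen atoms outside the ring, and the methoxy group sits on the arene at the position opposite C9. The products are `[CH2:2]=[CH:5][C:9](=[CH2:4])c1ccc(OC)cc1` and `O=[S:1]=O`, so the sulfur must leave the carbon frame. C2-S1 breaks and C4-S1 breaks in the same step. C2-C5 rises to a double bond, C9-C4 rises to a double bond, and C5-C9 drops to a single bond. The aryl group stays on C9 throughout, which becomes an inner carbon of the open chain, while C2 and C4 become its methylene ends.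

How high is the barrier for this step, what does the release of sulfur dioxide cost, and by how much does the answer differ from one level to the next? For the energies a convention is needed: what follows is electronic energy at B3LYP-D3(BJ)/def2-SVP in the gas phase wherever nothing else is named, with each barrier counted from the reactant at its lowest located minimum. On the geometry's own level the calculation finds a 20.1 kcal/mol barrier in electronic energy above the reactant at its lowest located minimum at B3LYP-D3(BJ)/def2-SVP in the gas phase. The two sides of the equation are separated by a reaction energy of 10.3 kcal/mol in electronic energy between the separate, relaxed molecules of the two sides at B3LYP-D3(BJ)/def2-SVP in the gas phase.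

Every other level is a single point on the structures optimised there. The closest in name comes next: in electronic energy in the gas phase, the change from B3LYP-D3(BJ)/def2-SVP to B3LYP/def2-SVP//B3LYP-D3(BJ)/def2-SVP moves the barrier, counted from the reactant at its lowest located minimum, by 0.4 kcal/mol, which counts as about the same. Its result for the two sides is a reaction energy of 4.2 kcal/mol in electronic energy between the separate, relaxed molecules of the two sides at B3LYP/def2-SVP//B3LYP-D3(BJ)/def2-SVP in the gas phase. Two levels share another basis set. For one of them, in electronic energy in the gas phase, the change from B3LYP-D3(BJ)/def2-SVP to M06-2X/6-311+G(d,p)//B3LYP-D3(BJ)/def2-SVP raises the barrier, counted from the reactant at its lowest located minimum, by 8.2 kcal/mol, and it yields a reaction energy of 15.2 kcal/mol in electronic energy between the separate, relaxed molecules of the two sides at M06-2X/6-311+G(d,p)//B3LYP-D3(BJ)/def2-SVP in the gas phase. For the other, in electronic energy in the gas phase, the change from B3LYP-D3(BJ)/def2-SVP to ωB97X-D/6-311+G(d,p)//B3LYP-D3(BJ)/def2-SVP raises the barrier, counted from the reactant at its lowest located minimum, by 9.2 kcal/mol. Two levels with a third basis set remain. As to these, in electronic energy in the gas phase, the change from B3LYP-D3(BJ)/def2-SVP to PBE0-D3(BJ)/def2-TZVP//B3LYP-D3(BJ)/def2-SVP raises the barrier, counted from the reactant at its lowest located minimum, by 12.5 kcal/mol, and in electronic energy in the gas phase, the change from B3LYP-D3(BJ)/def2-SVP to ωB97M-V/def2-TZVP//B3LYP-D3(BJ)/def2-SVP raises the barrier, counted from the reactant at its lowest located minimum, by 14.2 kcal/mol. Set side by side for this saddle point, the barrier in electronic energy above the reactant at its lowest located minimum in the gas phase, always with the saddle point and the minima on both sides as optimised at B3LYP-D3(BJ)/def2-SVP, comes to 20.1 kcal/mol at B3LYP-D3(BJ)/def2-SVP, 20.5 kcal/mol at B3LYP/def2-SVP, 28.3 kcal/mol at M06-2X/6-311+G(d,p), 32.6 kcal/mol at PBE0-D3(BJ)/def2-TZVP, 34.2 kcal/mol at ωB97M-V/def2-TZVP and 29.3 kcal/mol at ωB97X-D/6-311+G(d,p).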